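`Br[CH2:7][C:5]([CH:3]=[N+:9]=[N-:8])=[O:1]`

A bromine atom and two hydrogens sit on C7 in the reaction as drawn, `Br[CH2:7][C:5]([CH:3]=[N+:9]=[N-:8])=[O:1]>>[N:8]#[N:9].Br[CH2:7][CH:3]=[C:5]=[O:1]`. C7 is the carbon of a bromomethyl group, attached in the reactant to the carbonyl carbon C5, which carries O1 as a double-bonded oxygen. On the other side of C5 stands C3, which bears a single hydrogen and the diazo group, made up of N9 and N8, with the formal positive charge on N9 and the formal negative charge on N8. The reactant `[N-:8]=[N+:9]=[CH:3][C:5](=[O:1])[CH2:7]Br` is a diazo ketone in which C5 links the bromomethyl carbon C7 to the diazo carbon C3. As drawn, from left to right, this step is a Wolff rearrangement. Two products stand on the right: `[N:8]#[N:9]`, the dinitrogen made of N8 and N9, and `[O:1]=[C:5]=[CH:3][CH2:7]Br`, a ketene that holds all three carbon atoms and the bromine of the reactant. Comparing the two sides atom by atom gives the bonds that change. One bond forms, C7-C3, and two break, C7-C5 and C3-N9. C7 starts on C5 and ends on C3, and it carries its bromine and its two hydrogens with it. C3 keeps its hydrogen, gives up N9 and takes on C7. C5 gives up C7 and ends with two neighbours, C3 and O1. C5-C3, drawn as a single bond in the reactant, rises to a double bond, and C5 becomes the middle atom of the ketene unit C3, C5, O1. N9-N8 is a double bond as drawn in the diazo group and a triple bond in the dinitrogen. C5-O1 is drawn as a double bond on both sides. Neither product carries a formal charge, and no hydrogen changes its carbon in this step. The question for the path is how far the three bonds C7-C3, C7-C5 and C3-N9 have come at the saddle point. How far a bond has come means the share that it has made of its change in Wiberg bond order between the path's two ends; energies are electronic, at B3LYP-D3(BJ)/def2-SVP, in the gas phase, counted from the minimum at the reactant end of the path. The step has a barrier of 46.7 kcal/mol and a reaction energy of -26.1 kcal/mol. The saddle point in numbers: C7-C3 2.18 Å (bond order 0.19), C7-C5 1.61 Å (bond order 0.78) and C3-N9 2.19 Å (bond order 0.21). The 90 steps of its class, computed alike, have a median of 40% for how far the three forming and breaking bonds have come at the saddle point, and eight of ten lie between 39% and 41%; here it is 40% on the mean: this step lies at that median. Halved at the median of their reaction energies, -23.2 kcal/mol, these steps show a median of 40% at the saddle points of the more downhill half and of 40% in the other half: in this class the two halves do not part clearly; this step is of the more downhill half. Beside two other classes computed alike, from the most downhill on, each with its median reaction energy and the median of how far the bonds have come at its saddle points: 196 steps of the kind a retro-Diels-Alder loss of dinitrogen from the bicyclic adduct of an azine and an alkene: -35.2 kcal/mol, 39%; this step's own class, 90 steps: -23.2 kcal/mol, 40%; 90 steps of the kind a retro-Diels-Alder loss of an alkyne from a 7-oxanorbornadiene to a furan: +11.2 kcal/mol, 60%. This step's barrier is better taken from ωB97M-V/def2-TZVP, which on the same geometries gives 36.3 kcal/mol. For steps of this kind ωB97M-V/def2-TZVP puts the reaction energy about 10 kcal/mol lower than B3LYP-D3(BJ)/def2-SVP does, which would make it about -36 kcal/mol for this step. At ωB97M-V/def2-TZVP the median reaction energy for this step's class would be about -33 kcal/mol in place of -23.2 kcal/mol.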